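At what point of its path does the saddle point of the step `CC(=O)OC[CH2:8][c:7]1[n:4][o:9][c:6](=O)[o:2]1>>CC(=O)OC[CH2:8][N:4]=[C:7]=[O:2].O=[C:6]=[O:9]` lie, and how does that point stand among the steps of its class, also with regard to the reaction energy?

C8-N4 has to form, and C8-C7, N4-O9 and C6-O2 have to break. The step drawn here, read from left to right, is a loss of carbon dioxide from a dioxazolone to an isocyanate (the Lossen type).

The reactant `CC(=O)OC[CH2:8][c:7]1[n:4][o:9][c:6](=O)[o:2]1` holds a five-membered ring of two carbon atoms, two oxygen atoms and one nitrogen atom. Read round that ring from the side chain, C7 is bonded to N4, N4 to O9, O9 to C6, C6 to O2, and O2 back to C7. C6 also carries a carbonyl oxygen outside the ring, an atom without a label. N4, O9 and O2 bear no substituent. C7 bears the side chain through C8, and C8-C7 is the bond that joins chain and ring in the reactant. C8 is a methylene carbon with two hydrogens. Its other neighbour is a second methylene group, and that group bears the oxygen of an acetate ester. The ester group carries no label, and none of its bonds changes in this step.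

The products are the isocyanate `CC(=O)OC[CH2:8][N:4]=[C:7]=[O:2]` and carbon dioxide `O=[C:6]=[O:9]`. In the isocyanate the chain runs C8, N4, C7, O2, with the ester side chain still on C8. C8 has exchanged C7 for N4 as its neighbour, and N4 has exchanged O9 for C8. C7 keeps N4 and O2 and carries nothing else, and C7-O2 rises to a double bond. In carbon dioxide, C6 keeps O9 and its carbonyl oxygen and has lost O2, and O9-C6 rises to a double bond. N4-O9 and C6-O2 are the two ring bonds that are lost, and they divide the ring into a fragment of three atoms, C7, N4 and O2, and a fragment of two atoms, O9 and C6. The third bond that breaks, C8-C7, lies outside the ring, and the one new bond, C8-N4, joins the side chain to the nitrogen of the three-atom fragment. All three species as drawn are neutral.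

A bond's progress is the share made of its change in Wiberg bond order from end to end of the path; the energies, electronic, in the gas phase, at B3LYP-D3(BJ)/def2-SVP, count from the minimum at the reactant end of the path. The step has a barrier of 38.9 kcal/mol and a reaction energy of -47.4 kcal/mol. The saddle point in numbers: C8-N4 2.20 Å (bond order 0.15), C8-C7 1.57 Å (bond order 0.82), N4-O9 1.93 Å (bond order 0.35) and C6-O2 2.21 Å (bond order 0.16). There the four forming and breaking bonds have come 46% of their way on the mean; in its class, 239 steps computed alike, the median is 45% and eight of ten lie between 44% and 46%: this step lies at the upper edge of that span, within a point of its end. Cut in two at their median reaction energy, -46.1 kcal/mol, these steps stand so: the more downhill half has its saddle points at a median of 45%, the other half at 45%: within a point of each other: in this class the two halves do not part; this step is of the more downhill half. Three classes, computed alike and ordered by their median reaction energies, each with that median and, behind it, the median of how far the bonds have come at its saddle points: this step's class, 239 steps: -46.1 kcal/mol, 45%; a transfer of two hydrogens from an amine borane to an imine, 54 steps: -19.8 kcal/mol, 38%; a 1,5-electrocyclisation of a vinyldiazo compound to a 3H-pyrazole, 73 steps: -2.4 kcal/mol, 41%. Eight of ten or more of the steps of this step's class keep within one point of its median; allow for as much on a next step of the class. At the more reliable ωB97M-V/def2-TZVP the median reaction energy for the 1,5-electrocyclisation of a vinyldiazo compound to a 3H-pyrazole would be about -9 kcal/mol in place of -2.4 kcal/mol.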